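`O=[CH:5]/[C:6](O)=[CH:3]\[OH:1]`

Four atoms make up the ring in which the bonds change: C5, O1, C3 and C6. The reaction as drawn is `O=[CH:5]/[C:6](O)=[CH:3]\[OH:1]>>O[C:6]#[CH:3].O=[CH:5][OH:1]`. On the left stands one open chain of three carbons. C3 carries the hydroxyl oxygen O1 and a double bond to C6. C6 carries a second hydroxyl group and is also joined to C5, the aldehyde carbon. On the right stand two small molecules, `[CH:3]#[C:6]O` and `O=[CH:5][OH:1]`. The labels show where each atom goes: C6 and C3 end up in `[CH:3]#[C:6]O`, while C5 and O1 end up in `O=[CH:5][OH:1]`. The hydroxyl group on C6 stays on C6, and the carbonyl oxygen on C5 stays on C5. One bond forms, C5-O1. Two bonds break, C6-C5 and C3-O1. C6-C3 is drawn double on the left and triple on the right. The new link between C5 and O1 runs across the chain and closes the ring of four atoms, and O1 is the atom that has to pass from one carbon to the other.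

Now for the path itself. For all that comes, unless something else is named, an energy here is an electronic energy at B3LYP-D3(BJ)/def2-SVP in the gas phase, and a barrier is counted from the minimum at the reactant end of the path. Throughout, the bond orders are of Wiberg's kind, in the IAO basis. Take O1 and its distance to C5, along with the two bonds that break: 24% into the stretch of the path in which the bonds change, the electronic energy at B3LYP-D3(BJ)/def2-SVP in the gas phase stands at 21.5 kcal/mol above the minimum at the reactant end of the path; C5-O1 is 2.47 Å long (bond order 0.04), C6-C5 is 1.51 Å long (0.95), C3-O1 is 1.39 Å long (1.00).

How high is the top of this path? The calculation gives a barrier in electronic energy above the minimum at the reactant end of the path at B3LYP-D3(BJ)/def2-SVP in the gas phase that comes to 86.0 kcal/mol. Right beside it stands a barrier in electronic energy above the minimum at the reactant end of the path at ωB97M-V/def2-TZVP//B3LYP-D3(BJ)/def2-SVP in the gas phase that comes to 84.6 kcal/mol.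

Where on the path does that top lie? The transition state lies at 76% of the stretch of the path in which the bonds change. Judged by how far the bond changes have come, the transition state is central.

Do the bonds change together or one after the other? Along the path the bonds change in one stage, and along the path C5-O1 and C3-O1 change together.

How do the two bonds at O1 stand against C6-C5 at the top? At the transition state, C5-O1 is further along than C6-C5, and C3-O1 is further along than C6-C5 at the transition state.

The atoms to read at the top are again O1, C5, C6 and C3, in the three bonds C5-O1, C6-C5 and C3-O1: 76% into the stretch of the path in which the bonds change, the electronic energy at B3LYP-D3(BJ)/def2-SVP in the gas phase stands at 86.0 kcal/mol above the minimum at the reactant end of the path; C5-O1 is 1.53 Å long (bond order 0.74), C6-C5 is 1.67 Å long (0.64), C3-O1 is 2.05 Å long (0.32).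

At 76% of that stretch the path is not yet at its end: the energy there lies 60.7 kcal/mol above the minimum at the product end of the path. The calculation puts the whole step at a reaction energy in electronic energy between the minima at the two ends of the path at B3LYP-D3(BJ)/def2-SVP in the gas phase that comes to 25.3 kcal/mol.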